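What happens to the bonds in `C[C:9](=[O:7])[C@@H:3](CC#N)[Si:1](C)(C)C>>C/[C:9]([O:7][Si:1](C)(C)C)=[CH:3]/CC#N`, and how high is the barrier of this step?

Si1-O7 has to be made and Si1-C3 has to be broken, and these are the two bonds that the silicon atom exchanges. As drawn, from left to right, this step is a 1,3-shift of a silyl group from carbon to oxygen.

Take the reactant, `C[C:9](=[O:7])[C@@H:3](CC#N)[Si:1](C)(C)C`, atom by atom. It is a ketone: C9 bears a methyl group, holds O7 by a double bond and is joined to C3 by a single bond. C3 is a stereocentre, and its four neighbours are C9, Si1, a hydrogen atom and a cyanomethyl group. Si1 carries three methyl groups: this is the trimethylsilyl group. Walk along the chain and you meet Si1, C3, C9 and O7, so silicon and oxygen stand at its two ends, with no bond between them in the reactant.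

The other groups keep their connections: the three methyl groups stay on Si1, the methyl group stays on C9, and the hydrogen atom and the cyanomethyl group stay on C3. The cyano group lies outside the four reacting atoms.

The product, `C/[C:9]([O:7][Si:1](C)(C)C)=[CH:3]/CC#N`, is a silyl enol ether. O7 now bears the trimethylsilyl group, C9-O7 drops to a single bond, and C3-C9 rises to a double bond. C3 bears the hydrogen atom and the cyanomethyl group and is no longer a stereocentre. As drawn, the methyl group on C9 and the cyanomethyl group on C3 stand on opposite sides of the C3-C9 double bond.

Barriers from the reactant at its lowest located minimum, in electronic energy, in the gas phase, on geometries optimised at B3LYP-D3(BJ)/def2-SVP. Between B3LYP-D3(BJ)/def2-SVP and B3LYP-D3(BJ)/def2-TZVP this step's barrier moves by -1.7 kcal/mol: from 38.7 kcal/mol to 37.0 kcal/mol. Over 118 steps of the class, computed alike, that change has a median of -1.6 kcal/mol; its middle eight tenths run from -2.1 kcal/mol to -1.2 kcal/mol: this step lies inside that span. For a next step of this class computed alike: add the class's median to the barrier at B3LYP-D3(BJ)/def2-SVP and allow for 0.5 kcal/mol: in eight of ten or more of these steps the sum lay that near the barrier at B3LYP-D3(BJ)/def2-TZVP. For this step too the sum came within the allowance: 37.1 kcal/mol, 0.1 kcal/mol from its barrier at B3LYP-D3(BJ)/def2-TZVP; taken as it is, the barrier at B3LYP-D3(BJ)/def2-SVP misses that at B3LYP-D3(BJ)/def2-TZVP by 1.7 kcal/mol; this step is one of the 118 steps counted.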